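A: The drawing is `FC(F)(F)/[C:8]([C:6](F)=[CH2:4])=[CH:7]/[CH3:1]>>FC(F)(F)/[C:8](=[C:6](\F)[CH3:4])[CH:7]=[CH2:1]`. C1 is a methyl carbon on C7, C4 is a methylene end on C6, C6 carries a fluorine, and C8, between C7 and C6, carries the trifluoromethyl group.

B: Which bonds have to change?

A: H1-C1 breaks and H1-C4 forms. C1-C7 rises to a double bond, and C8-C6 does too. C7-C8 drops to a single bond, and C6-C4 does too.

A: The step drawn here, read from left to right, is a [1,5]-sigmatropic hydrogen shift.

B: What would one expect from the structures alone?

A: The forecaster reasoned that the methyl carbon-hydrogen bond was strong. It expected the trifluoromethyl group to raise the barrier slightly. The fluorine on C6 should help the hydrogen arrive at C4.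

B: And the energy of the reaction?

A: The forecaster reasoned that gathering the fluorine and the methyl on one internal double bond would pay. The trifluoromethyl group should offset part of that gain, and the step should still run downhill.

B: How high is the saddle point, then?

A: Here the level is ωB97M-V/def2-TZVP//B3LYP-D3(BJ)/def2-SVP in the gas phase, energies are told in electronic energy and a barrier is measured from the reactant at its lowest located minimum, save where something else is named. The calculation gives a barrier of 38.1 kcal/mol at ωB97M-V/def2-TZVP//B3LYP-D3(BJ)/def2-SVP in the gas phase, in electronic energy, above the reactant at its lowest located minimum. The blind forecast of 36.0 kcal/mol for the barrier in electronic energy above the reactant at its lowest located minimum at ωB97M-V/def2-TZVP//B3LYP-D3(BJ)/def2-SVP in the gas phase turned out 2.1 kcal/mol too low.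

B: That is the bare electronic energy. What do the other kinds of energy make of the same saddle point?

A: Adding zero-point energy brings a barrier of 35.3 kcal/mol at ωB97M-V/def2-TZVP//B3LYP-D3(BJ)/def2-SVP in the gas phase, in electronic energy with zero-point energy, above the reactant at its lowest located minimum. Enthalpy comes to a barrier of 34.6 kcal/mol at ωB97M-V/def2-TZVP//B3LYP-D3(BJ)/def2-SVP in the gas phase, in enthalpy, above the reactant at its lowest located minimum. The harmonic treatment of free energy yields a barrier of 36.5 kcal/mol at ωB97M-V/def2-TZVP//B3LYP-D3(BJ)/def2-SVP in the gas phase, in free energy (harmonic, 1 atm), above the reactant at its lowest located minimum. The low-mode treatment brings a barrier of 36.1 kcal/mol at ωB97M-V/def2-TZVP//B3LYP-D3(BJ)/def2-SVP in the gas phase, in free energy (low modes after Grimme, 1 atm), above the reactant at its lowest located minimum.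

B: And the standard state?

A: The standard state of a free energy for a dissolved species is the reference concentration at which that species is counted. Placed at that reference, the harmonic treatment yields a barrier of 36.5 kcal/mol at ωB97M-V/def2-TZVP//B3LYP-D3(BJ)/def2-SVP in the gas phase, in free energy (harmonic, 1 M), above the reactant at its lowest located minimum. The low-mode treatment brings a barrier of 36.1 kcal/mol at ωB97M-V/def2-TZVP//B3LYP-D3(BJ)/def2-SVP in the gas phase, in free energy (low modes after Grimme, 1 M), above the reactant at its lowest located minimum.

B: Same geometries, other levels?

A: On the geometries optimised at B3LYP-D3(BJ)/def2-SVP, the saddle point's and those of the minima on both sides, the barrier in electronic energy above the reactant at its lowest located minimum in the gas phase comes to 35.3 kcal/mol at B3LYP-D3(BJ)/def2-SVP, 33.5 kcal/mol at PBE0-D3(BJ)/def2-SVP, 37.7 kcal/mol at ωB97X-D/6-311+G(d,p) and 38.1 kcal/mol at ωB97M-V/def2-TZVP. Set against the geometry's own level, in electronic energy in the gas phase, the change from B3LYP-D3(BJ)/def2-SVP to PBE0-D3(BJ)/def2-SVP//B3LYP-D3(BJ)/def2-SVP lowers the barrier, counted from the reactant at its lowest located minimum, by 1.8 kcal/mol. Next, in electronic energy in the gas phase, the change from B3LYP-D3(BJ)/def2-SVP to ωB97X-D/6-311+G(d,p)//B3LYP-D3(BJ)/def2-SVP raises the barrier, counted from the reactant at its lowest located minimum, by 2.4 kcal/mol.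

B: And a continuum solvent?

A: Going from the gas phase to a conductor-like polarizable continuum model of toluene at B3LYP-D3(BJ)/def2-SVP, in electronic energy, moves the barrier, counted from the reactant at its lowest located minimum, by 0.5 kcal/mol: the two values count as about the same. Next, going from the gas phase to the SMD (solvation model based on density) continuum model of toluene at B3LYP-D3(BJ)/def2-SVP, in electronic energy, moves the barrier, counted from the reactant at its lowest located minimum, by 0.6 kcal/mol: the two values count as about the same.

B: The second solvent?

A: Going from the gas phase to a conductor-like polarizable continuum model of acetonitrile at B3LYP-D3(BJ)/def2-SVP, in electronic energy, moves the barrier, counted from the reactant at its lowest located minimum, by 0.9 kcal/mol: the two values count as about the same. Next, going from the gas phase to the SMD (solvation model based on density) continuum model of acetonitrile at B3LYP-D3(BJ)/def2-SVP, in electronic energy, lowers the barrier, counted from the reactant at its lowest located minimum, by 1.2 kcal/mol.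

B: Where does the step lead?

A: The path ends at a reaction energy of 0.4 kcal/mol at ωB97M-V/def2-TZVP//B3LYP-D3(BJ)/def2-SVP in the gas phase, in electronic energy, between the minima at the two ends of the path. The geometry's own level returns a reaction energy of 0.5 kcal/mol at B3LYP-D3(BJ)/def2-SVP in the gas phase, in electronic energy, between the minima at the two ends of the path. The calculation also holds a reaction energy of 1.2 kcal/mol at ωB97M-V/def2-TZVP//B3LYP-D3(BJ)/def2-SVP in the gas phase, in electronic energy, between the reactant and the product, each at its lowest located minimum. The blind forecast of -2.0 kcal/mol for the reaction energy in electronic energy between the reactant and the product, each at its lowest located minimum at ωB97M-V/def2-TZVP//B3LYP-D3(BJ)/def2-SVP in the gas phase turned out 3.2 kcal/mol too low.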